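Notes on this one, starting at the reactant end of the path, where the reaction as drawn is `[Cl:7][C:9][Cl:6].COC(OC)[C:3]#[CH:1]>>COC(OC)[C:3]1=[CH:1][C@:9]1([Cl:7])[Cl:6]`. On the left stand two separate molecules. One is the carbene: C9 with its two chlorines, Cl6 and Cl7, and two bonds in all. The other is the alkyne: C1 is the terminal carbon and carries the hydrogen, C3 is the inner carbon and carries a carbon that bears two methoxy groups and one hydrogen. C1 and C3 share a triple bond. The step drawn here, read from left to right, is an addition of a singlet carbene to an alkyne (a cyclopropene forms).

Now the right side, read atom by atom. C9 is joined to both C1 and C3, so a ring closes. The ring in the drawn product has three members. Two bonds form, C9-C1 and C9-C3, and C9 goes from two bonds on the left to four on the right. C1-C3 is drawn as a triple bond on the left and as a double bond on the right. Cl6 and Cl7 stay on C9 on both sides of the arrow, drawn as single bonds each time. The carbon with the two methoxy groups stays on C3, and the hydrogen stays on C1. The two alkyne carbons differ in what they carry, so C9-C1 and C9-C3 are two different bonds, and each needs its own reading.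

Terms for these notes: by bond order is meant the Wiberg bond order in the IAO basis, by charge the IAO charge.

With that settled, the open questions. Where on the path does the transition state lie? How high is the barrier? Where along the stretch of bond change does each new bond stand at its midpoint? In how many stages do the bonds change? And what is the reaction energy between the two ends?

For the energies from here on, what follows is electronic energy at B3LYP-D3(BJ)/def2-SVP in the gas phase wherever nothing else is named, with each barrier counted from the complex of the two partners.

The thing to look at along the way is C9 and its two distances, one to C1 and one to C3, each read beside its bond order. In the calculation, at 26% of the stretch of the path in which the bonds change the electronic energy at B3LYP-D3(BJ)/def2-SVP in the gas phase is 2.6 kcal/mol above the complex of the two partners, with C9-C1 at 2.23 Å (bond order 0.25), C9-C3 at 2.66 Å (0.20).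

Next, the saddle point and where it sits. The transition state comes at 27% of the stretch of the path in which the bonds change. Judged by how far the bond changes have come, the transition state is early. The computed step has a 2.5 kcal/mol barrier in electronic energy above the complex of the two partners at B3LYP-D3(BJ)/def2-SVP in the gas phase. Beside it stands a 5.5 kcal/mol barrier in electronic energy above the complex of the two partners at ωB97M-V/def2-TZVP//B3LYP-D3(BJ)/def2-SVP in the gas phase.

Now each new bond on its own. Where does each one reach its midpoint? C9-C1 is half changed at 41% of the stretch of the path in which the bonds change, and C9-C3 is half changed at 50% of that stretch. And the count of stages? Along the path the bonds change in one stage.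

Then the same two distances from C9 once more, with their bond orders. Along the computed path, at 98% of the stretch of the path in which the bonds change the electronic energy at B3LYP-D3(BJ)/def2-SVP in the gas phase is 43.3 kcal/mol below the complex of the two partners, with C9-C1 at 1.43 Å (bond order 1.05), C9-C3 at 1.68 Å (0.86). At 98% of that stretch the path is not yet at its end: the energy there lies 22.0 kcal/mol above the minimum at the product end of the path. For the step as drawn, the calculation gives a reaction energy of -65.3 kcal/mol in electronic energy between the minima at the two ends of the path at B3LYP-D3(BJ)/def2-SVP in the gas phase.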